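One carbon of the alkene in `[CH3:2]/[C:7](=[CH:9]\[CH:8]=[O:4])c1ccco1`, C7, carries a furan ring and a methyl group. The other alkene carbon, C9, carries one hydrogen and the aldehyde group, whose carbon C8 bears one hydrogen and whose oxygen is O4. With its reacting atoms labelled, the reaction is `c1coc(/[C:7]([CH3:2])=[CH:9]/[CH:8]=[O:4])c1>>c1coc([C:7](=[CH2:2])/[CH:9]=[CH:8]\[OH:4])c1`. As drawn, from left to right, this step is a [1,5] sigmatropic shift of hydrogen from a methyl group, cis to the carbonyl group, to the oxygen of an enone or enal, giving a dienol.

Which atoms exchange the hydrogen? The methyl carbon is C2, and H2 is one of its three hydrogens. In the reactant O4 bears no hydrogen and is joined by a double bond to C8. The C2-H2 bond breaks and the O4-H2 bond forms.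

What becomes of the bonds that link C2 to O4? C7 and C9 and C8 lie between these two atoms. C2-C7 rises to a double bond, and C7-C9 drops to a single bond. C9-C8 rises to a double bond, and C8-O4 drops to a single bond.

What is new in `[CH2:2]=[C:7](/[CH:9]=[CH:8]\[OH:4])c1ccco1`? C2 is a methylene carbon bearing two hydrogens, and O4 bears the former H2 as a hydroxyl group. On the new C9-C8 double bond, C7 and O4 stand cis as drawn.

The two barriers told here count from the reactant at its lowest located minimum; in this class one molecule passes through the saddle point; all at B3LYP-D3(BJ)/def2-SVP, geometries and harmonic frequencies too, as an ideal gas at 298.15 K and 1 atm. To reach a free energy of activation the electronic barrier is corrected for zero-point energy, for thermal enthalpy and, through minus the temperature times its change, for entropy. For this step the calculation gives 27.8 kcal/mol in electronic energy and 26.1 kcal/mol in free energy: its correction is -1.7 kcal/mol. Over 225 counted steps of the class: a median correction of -1.6 kcal/mol, -2.0 kcal/mol to -1.2 kcal/mol for four in five; this step's correction lies inside that range. With only the electronic barrier of a further step in hand: take off 1.6 kcal/mol, keep 0.4 kcal/mol as margin; at least four of five counted steps lay inside. Applied here the rule yields 26.2 kcal/mol, the calculation 26.1 kcal/mol; that leaves 0.1 kcal/mol, which is inside the margin.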